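Look first at what the forecaster had on the desk: the structures, the bonds that change, the level, the medium and the question asked. The desk held no number from the calculation. Here is the step as drawn: `C/[CH:7]=[CH:4]/[CH2:8][O:3]/[CH:1]=[CH:9]/c1ccc(O)cc1>>C[C@H:7]([CH:4]=[CH2:8])[C@H:9](c1ccc(O)cc1)[CH:1]=[O:3]`. As drawn, from left to right, this step is a Claisen-type [3,3]-sigmatropic rearrangement of an allyl vinyl or allyl aryl ether, sulfide or amine.

Walk along the chain with me. C7 carries the methyl group and is double-bonded to C4. C4 is joined to C8, and C8 to O3. O3 is joined to C1, C1 is double-bonded to C9, and C9 carries the hydroxyphenyl ring. What changes? O3-C8 breaks and a new bond, C9-C7, forms. C1-O3 rises to a double bond and C9-C1 drops to a single bond. C1 is now the carbon of an aldehyde group. At the other end of the chain, C8-C4 rises to a double bond and C4-C7 drops to a single bond. C7 now carries a vinyl group beside its methyl group.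

What could the forecaster not see? The height of the barrier, the lengths of the two bonds at the saddle point, and how far each bond has come there. All of that had to be reasoned out, so follow the reasoning.

Start with the barrier. The forecaster reasoned that the donor-type groups at the two ends of the new bond should shave a little off the barrier. The forecaster argued that the entropic cost of the ordered cyclic transition state should add some of that back. The forecaster reasoned that the ring on C9 should stabilize partial charge or radical character at that terminus, but that the conjugation of the reactant should be lost as C9 pyramidalizes. The forecaster judged that the ring should change the barrier only slightly. The methyl group on C7 was thought to be weakly stabilizing at its terminus. The forecaster concluded with a single figure for the barrier.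

And the saddle point? The forecaster expected a somewhat dissociative transition state because the aryl group could bear charge at C9. It expected O3-C8 to be stretched at that point and C9-C7 to be still long. The forecaster reasoned that both bonds should have come about equally far, and it concluded that the transition state should be central.

Now the calculation. What follows is free energy (low modes after Grimme, 1 M) at ωB97M-V/def2-TZVP on geometries from B3LYP-D3(BJ)/def2-SVP in the gas phase, with each barrier counted from the reactant at its lowest located minimum, wherever nothing else is named. Begin with the two ends of the path, where you find a -13.7 kcal/mol reaction energy between the reactant and the product, each at its lowest located minimum, in free energy (low modes after Grimme, 1 M) at ωB97M-V/def2-TZVP//B3LYP-D3(BJ)/def2-SVP in the gas phase. How high is the saddle point between them? The calculation arrives at a barrier of 30.1 kcal/mol above the reactant at its lowest located minimum, in free energy (low modes after Grimme, 1 M) at ωB97M-V/def2-TZVP//B3LYP-D3(BJ)/def2-SVP in the gas phase. The blind forecast of 29.0 kcal/mol for the barrier in free energy (low modes after Grimme, 1 M) above the reactant at its lowest located minimum at ωB97M-V/def2-TZVP//B3LYP-D3(BJ)/def2-SVP in the gas phase lies 1.1 kcal/mol under the calculated value and counts as a hit.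

Next, the geometry. At the saddle point the six atoms of the ring lie roughly as in the chair form of cyclohexane. How long is the new bond there? The product carries a C9-C7 distance of 1.55 Å at the product end of the path, while the optimised saddle point has a C9-C7 distance of 2.45 Å at the transition state. The forecast of 2.30 Å for C9-C7 is 0.15 Å shorter than the calculated value and counts as a hit.

Turn to the bond that breaks. The computed path starts from an O3-C8 distance of 1.43 Å at the reactant end of the path and passes through an O3-C8 distance of 2.03 Å at the transition state. The forecast of 1.92 Å for O3-C8 is 0.11 Å shorter than the calculated value and counts as a hit.

Lengths are one measure, and bond orders are another. The charges are IAO charges and the bond orders are of Wiberg's kind, in the IAO basis, at B3LYP-D3(BJ)/def2-SVP. The new bond has a bond order of 0.26 for C9-C7 at the transition state, and C9-C7 stands at 27% of its change in bond order. The breaking bond has a bond order of 0.35 for O3-C8, and O3-C8 stands at 63% of its change in bond order. O3-C8 is further along than C9-C7 at the transition state, and along the path O3-C8 changes before C9-C7. Their progress is thus more uneven than the forecaster expected when it guessed that both would have come about equally far.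

What of the rest of the ring? The two bonds that end up double have a bond order of 1.46 for C1-O3 at the transition state and a bond order of 1.44 for C8-C4. The two that end up single have a bond order of 1.41 for C9-C1 and a bond order of 1.49 for C4-C7.

The path has a single stage, with a synchronicity of 0.60 at the transition state. On average the two forming and breaking bonds stand at 45% of their change in bond order at the transition state. The blind forecast that the transition state would be central holds: the transition state is central.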